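The question is which bonds change in the step `C[C@:9]12[C@H](CC#N)C[C@H:2]([N:8]=[N:1]1)[N:3]=[N:6]2>>C[C:9]1=[N:1][N:8]=[CH:2]C[C@H]1CC#N.[N:3]#[N:6]` and how high its barrier is.

C9 carries a methyl group, and its carbon neighbour in the skeleton carries a cyanomethyl group. C2 carries a hydrogen, and its carbon neighbour in the skeleton is a methylene. C9 and C2 are the two bridgeheads of a bicyclic skeleton, and three bridges of two atoms each join them. One bridge runs through N1 and N8, a second through N6 and N3, and the third through the methylene and the carbon with the cyanomethyl group. Both nitrogen bridges are drawn as nitrogen-nitrogen double bonds. Any two bridges, with the bridgeheads, make a ring of six atoms.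

The right-hand side holds dinitrogen, `[N:3]#[N:6]`, and the monocycle `C[C:9]1=[N:1][N:8]=[CH:2]C[C@H]1CC#N`. N3 and N6 thus leave the skeleton as one molecule. C9-N6 breaks and N3-C2 breaks, and these are the two bonds that are lost. N6-N3 rises to a triple bond. The ring that stays is made of C9, N1, N8, C2, the methylene and the carbon with the cyanomethyl group. In that ring C9-N1 rises to a double bond, C2-N8 rises to a double bond, and N8-N1 drops to a single bond. The product therefore has two carbon-nitrogen double bonds on either side of a nitrogen-nitrogen single bond. The methyl group stays on C9, and the cyano group has no bond among those that change. The one stereocentre left in the product is the carbon with the cyanomethyl group.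

No structure was relaxed in a solvent: each number there rests on single points at the gas-phase geometries and is set against the gas phase; energies are electronic, at B3LYP-D3(BJ)/def2-SVP, the barrier counted from the minimum at the reactant end of the path; 0.5 kcal/mol or less counts as about the same.

For this loss of dinitrogen the calculation finds a barrier of 9.9 kcal/mol in the gas phase.

In the conductor-like model acetonitrile lowers the barrier by 0.1 kcal/mol and toluene leaves it unchanged to the tenth of a kcal/mol: both count as about the same as in the gas phase.

In SMD acetonitrile raises the barrier by 0.4 kcal/mol and toluene raises it by 0.3 kcal/mol: both count as about the same as in the gas phase.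

For each solvent the two continuum models, the conductor-like one and SMD, give barriers within 0.5 kcal/mol of each other.

By charge is meant the IAO charge.

The labelled atoms are the bridgeheads C9 and C2 and the four nitrogens N1, N8, N3 and N6, and at them C9-N6 and N3-C2 break, C9-N1 and C2-N8 each rise to a double bond, N6-N3 rises to a triple bond and N8-N1 drops to a single bond.

Signs aside, the labelled atoms bear about as much charge at the transition state as at the reactant end of the path.

In every 100 steps computed alike whose labelled atoms bear about as much charge, signs aside, at the transition state, acetonitrile in the conductor-like model lowers the barrier in 51, raises it in 16 and leaves it about the same in 33: this step belongs to the 33 with about the same barrier; in SMD acetonitrile leaves this step's barrier about the same.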